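`[NH:8]=[CH2:6]` and `[H]/N=[C:2](/C)[OH:10]` are the starting structures of the first reaction. `O/[N:5]=[N:11]\[CH3:13]` and `C[CH:9]=[CH2:4]` are those of the second reaction.

Take the structures of the first reaction. The imine joins a methylene end, C6, to N8 by a double bond, and N8 carries a hydrogen. Its partner is built on C2. That carbon bears a methyl group, a double bond to a nitrogen with a hydrogen on it, and a single bond to the hydroxyl oxygen O10. The hydrogens of this reaction sit on N8, on C6, on O10, on the unlabelled nitrogen and on the methyl group.

Now the structures of the second reaction. One partner is a short open chain: a methyl carbon, C13, is attached to N11, a double bond joins N11 to N5, and N5 bears a hydroxyl group. H13 is one of the hydrogens of that methyl group. The other partner is propene. Its C9 bears a methyl group and a hydrogen, and a double bond joins C9 to the methylene end C4. The hydrogens here sit on C13, on the hydroxyl oxygen, on C9, on C4 and on the methyl group of propene.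

The first reaction ends in `[H]/N=[C:2](/C)[NH:8][CH2:6][OH:10]`. Across the arrow, N8-C2 forms and C6-O10 forms. C2-O10 breaks. C6-N8 drops to a single bond. The hydroxyl oxygen O10 has moved from C2 to C6, and N8 now stands between these two carbons. C2 keeps its methyl group and its double bond to the unlabelled nitrogen. The product is an open chain that runs through C2, N8, C6 and O10, and it carries no formal charge. At the transition state the reacting atoms C2, O10, C6 and N8 form a ring of four atoms.

The second reaction ends in `[H]/[O+]=[N:5]/[N:11]([CH:9](C)[CH3:4])[CH2-:13]`. Here N11-C9 forms and H13-C4 forms. C13-H13 breaks. C9-C4 drops to a single bond, and N5-N11 drops to a single bond. H13 has moved from the methyl carbon C13 to the methylene end C4, which is now a methyl group. C9 now sits on N11 and bears two methyl groups, one of them the old methyl group of propene, and an isopropyl group stands on N11.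

The second product also shows what neither starting structure has: formal charges. C13 keeps two hydrogens and carries a negative charge. The oxygen, still bearing its hydrogen, is drawn with a double bond to N5 and carries a positive charge. At the transition state five of the six named atoms form a ring, and a bond that changes lies outside it.

The drawings show common ground. In each reaction a new bond joins a nitrogen to a carbon, two bonds form and one breaks, and a drawn double bond between named atoms ends as a single bond. They part in other ways. The atom that changes partners is an oxygen in the first reaction and a hydrogen in the second. The first product is free of formal charges, and the second carries a pair of opposite ones.

Placed side by side, one or more of the bonds that form or break in the second reaction end at a hydrogen atom, in the first reaction none does; both start from two molecules and end as one; the two are paired because their electronic barriers lie within 5.0 kcal/mol, their heavy atoms within three, they share no molecule and are not of one class.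

All barriers here stand at ωB97M-V/def2-TZVP on geometries from B3LYP-D3(BJ)/def2-SVP in the gas phase; each barrier is counted from the separated molecules. Temperature 298.15 K; zero-point and thermal terms from a frequency calculation at B3LYP-D3(BJ)/def2-SVP.

From electronic energy to free energy, the first reaction's barrier in kcal/mol reads 55.5 (electronic energy), 56.1 (zero-point energy added), 55.2 (enthalpy), 67.8 (free energy, harmonic, 1 atm), 65.9 (free energy, low modes after Grimme, 1 M).

From electronic energy to free energy, the second reaction's barrier in kcal/mol reads 56.1 (electronic energy), 54.6 (zero-point energy added), 53.9 (enthalpy), 66.5 (free energy, harmonic, 1 atm), 64.9 (free energy, low modes after Grimme, 1 M).

From 1 atm to 1 M both free-energy barriers fall by 1.9 kcal/mol at 298.15 K (RT ln 24.46): in each reaction two molecules become one saddle point. Apart from the standard state, the last step moves the first reaction's barrier by 0.0 and the second's by +0.3 kcal/mol: the low modes' treatment after Grimme.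

The two barriers lie within 1.0 kcal/mol of each other at both ends of the series, in electronic energy and in free energy (low modes after Grimme, 1 M). Zero-point energy changes the first reaction's barrier less the second's by +2.1, the step to enthalpy by -0.2, the step to free energy by 0.0 and the last step by -0.3 kcal/mol: +1.6 kcal/mol in all, from -0.6 kcal/mol in electronic energy to +1.0 kcal/mol in free energy (low modes after Grimme, 1 M); a plus raises the first reaction's barrier against the second's. The largest of the four parts is that of zero-point energy; that step leads in 57 of every 100 pairs of this kind (a hydrogen at the changing bonds in one reaction alone; both from two molecules to one) chosen as this one is, computed alike, in which one step leads at all. Zero-point energy shifts the second reaction's barrier by -1.5 and the first reaction's by +0.6 kcal/mol; the lower of the two steps is the second reaction's.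

In the drawing of the second reaction, C13-H13 sits on the methyl group attached to N11. Before anything changes the first reaction has eight bonds to hydrogen as drawn, the second ten. The first reaction has eight modes above 2,500 cm-1 in the two separate molecules and eight at the saddle point; the second has ten and nine; in both the first count equals the number of bonds to hydrogen atoms; in the second reaction one bond to hydrogen breaks, C13-H13, and one such mode is missing at the saddle point; in the first reaction none breaks and none is missing. Of the two zero-point steps the modes above 2,500 cm-1 give +0.3 in the first reaction and -4.4 kcal/mol in the second, the lower in the second reaction; all other modes together give +0.3 in the first and +2.9 kcal/mol in the second. In this pair, as in 67 of 100 of its kind, the lower zero-point step is that of the reaction with a hydrogen among the atoms whose bonds form or break; here every pair of the kind is counted, whichever step leads, and only the two zero-point steps are compared. The modes above 2,500 cm-1 are the stretches of the bonds to hydrogen; in the second reaction the hydrogen whose bond breaks has no such stretch at the saddle point, and that stretch's zero-point energy comes off the barrier; all other modes together close again 2.6 kcal/mol of the gap of 4.7 kcal/mol that the modes above 2,500 cm-1 put between the two zero-point steps.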